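`[CH3:1][OH:5].CC(C)OC[CH:8]=[O:9]>>[CH2:1]=[O:5].CC(C)OC[CH2:8][OH:9]`

`[CH3:1][OH:5].Fc1cccc(C[CH:8]=[O:9])c1>>[CH2:1]=[O:5].Fc1cccc(C[CH2:8][OH:9])c1`

One class holds both reactions shown: taken from left to right as drawn, either one is an uncatalysed transfer of two hydrogens from an alcohol to a carbonyl group.

One group separates the two reactions: where the isopropoxy member has an isopropoxy group, the 3-fluorophenyl member has a 3-fluorophenyl group. In both members the left-hand side holds methanol, with C1 bearing H1 and O5 bearing H5, and an aldehyde whose carbonyl group joins C8 and O9. The right-hand side holds formaldehyde, made up of C1 and O5, and a primary alcohol in which C8 carries the former H1 and O9 carries the former H5. Two bonds stand on the right-hand side that the left-hand side lacks: H1-C8 and H5-O9. Two are gone: H1-C1 and O5-H5. C1-O5 rises to a double bond, and C8-O9 drops to a single bond. On the left-hand side the changed group is attached to a methylene carbon, and that carbon is attached to the carbonyl carbon C8. On the right-hand side the same methylene carbon stands between the group and C8, now the alcohol carbon. On either side the group sits on no atom whose bonds change, but on a neighbour of one. In the isopropoxy member its oxygen is bonded to the methylene carbon; in the 3-fluorophenyl member a ring carbon is, with the fluorine meta to that carbon.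

Only the kind of energy changes; level and medium stay B3LYP-D3(BJ)/def2-SVP and the gas phase; either member's reaction energy is a difference between the separate, relaxed molecules of the two sides: right-hand side less left-hand side; structures are not part of the comparison: reactants and products are those of B3LYP-D3(BJ)/def2-SVP, and so are the harmonic frequencies; a difference of 1.0 kcal/mol or less is too close to call; above that, the lower reaction energy is the more negative or less positive one; the zero-point-corrected energy of a molecule is its electronic energy together with what its harmonic vibrations hold at absolute zero.

Taken in electronic energy, the reaction energy is 0.4 kcal/mol in the isopropoxy member's case and 2.5 kcal/mol in the 3-fluorophenyl member's; the two differ by 2.1 kcal/mol, with the isopropoxy member the lower.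

In the zero-point-corrected energy the isopropoxy member shows a reaction energy of 0.6 kcal/mol, the 3-fluorophenyl member one of 2.5 kcal/mol; the isopropoxy member's reaction energy is the lower of the two, by 1.9 kcal/mol.

Subtracting the isopropoxy member's reaction energy from the 3-fluorophenyl member's gives the energy of a formal exchange: the 3-fluorophenyl member's reaction forwards, the isopropoxy member's backwards.

The isopropoxy member's reaction energy shifts by +0.2 kcal/mol between electronic energy and the zero-point-corrected energy; the 3-fluorophenyl member's shifts by 0.0 kcal/mol; the difference between the two changes by 0.2 kcal/mol, from +2.1 kcal/mol to +1.9 kcal/mol.

The count for this class covers 242 pairs built from 215 reactions: the median shift of a reaction energy is 0.3 kcal/mol in size, the median change of a difference 0.2 kcal/mol; eight in ten differences change by 0.4 kcal/mol or less; 153 pairs can be ranked in electronic energy, and in the zero-point-corrected energy the ranking is unchanged in 145, reversed in none and lost, as too close, in 8; this pair is part of that count.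

If a further pair from the class is to be judged, carry the difference in electronic energy over unchanged; eight times out of ten the difference in the zero-point-corrected energy lies within 0.4 kcal/mol of that; in 145 of the 153 ranked pairs the lower member stays the same; single reaction energies are shifted more, but less than twice as much: 0.3 kcal/mol against 0.2 kcal/mol in the median; the counts compare one setting with the other and give no verdict on the harmonic treatment.

Carried over unchanged, this pair's difference would be off by 0.2 kcal/mol, within the 0.4 kcal/mol allowed; the ranking is the same both times: the isopropoxy member lies lower in electronic energy and in the zero-point-corrected energy.

How often such an estimate holds was counted on some computed cases of the class; for further cases it may hold less often.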